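Problem as set: `[H]/N=[C:2]1/[C:4](N)([NH2:9])[C:6]1(C)C>>[H]/N=[C:2](/[NH2:9])[C:4](N)=[C:6](C)C`. The reactant `[H]/N=[C:2]1\[C:6](C)(C)[C:4]1(N)[NH2:9]` gives the single product `[H]/N=[C:2](/[NH2:9])[C:4](N)=[C:6](C)C`. How high is the barrier, and which of the two bonds to the migrating nitrogen, C2-N9 or C4-N9, is further along at the transition state? The convention for the answer: unless something else is named, an energy here is an electronic energy at B3LYP-D3/TZVP in the gas phase, and a barrier is counted from the reactant as the data set optimised it on its own. The energies are the RGD1 data set's own, at B3LYP-D3/TZVP; the set assigned the saddle point to this reaction with a trained classifier and reports no path followed from it at a DFT level; bond orders and charges are ours, at B3LYP-D3(BJ)/def2-SVP on the data set's geometries.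

Solution, reading the structures to begin with. The reactant holds a three-membered ring of C2, C4 and C6. C2 carries the exocyclic imine, C4 carries two amino groups, and C6 carries two methyl groups. In the product the ring is gone. C2-C6 breaks. C4-N9 breaks and C2-N9 forms, so one amino group now sits on the neighbouring carbon. C4-C6 rises to a double bond. The reacting atoms C2, N9, C4 and C6 make a ring of four atoms at the transition state. Three questions need an answer: how high the saddle point lies, what the key distances there are, and how the two bonds to N9 compare.

What would one expect from the structures alone? The forecaster reasoned that the amino group remaining on C4 would push electron density into C4 and help N9 depart. It thought that the two methyl groups should stabilise the electron deficiency growing at C6 as the ring bond stretches. The forecaster held that the imine should make C2 ready to accept the nitrogen. It expected these helpers to keep the climb in check, though it thought that breaking two bonds at once would still cost something.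

For the climb the calculation gives a 54.1 kcal/mol barrier in electronic energy at B3LYP-D3/TZVP in the gas phase (above the reactant as the data set optimised it on its own). On the height: the blind forecast of 28.0 kcal/mol for the barrier in electronic energy at B3LYP-D3/TZVP in the gas phase (above the reactant as the data set optimised it on its own) came out 26.1 kcal/mol too low. For the balance between the two sides the calculation gives a reaction energy of -36.7 kcal/mol in electronic energy at B3LYP-D3/TZVP in the gas phase (between the molecules of the two sides, each as the data set optimised it on its own). The way back then has a reverse barrier of 90.8 kcal/mol in electronic energy at B3LYP-D3/TZVP in the gas phase (above the product as the data set optimised it on its own).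

Now the geometry. The forecaster pictured N9 about equally shared between C4 and C2, so it expected a stretched but engaged new bond to C2. It reasoned that ring opening would be the more advanced change, so the ring bond should be stretched somewhat further than that.

The calculated saddle point shows 1.48 Å for C2-N9 and 2.69 Å for C2-C6 and 1.67 Å for C4-N9 at the transition state. On the new bond: the forecast of 1.95 Å for C2-N9 came out 0.47 Å too long. On the ring bond: the forecast of 2.15 Å for C2-C6 came out 0.54 Å too short.

Finally, how far has each bond come? A note on terms: by bond order is meant the Wiberg bond order in the IAO basis, by charge the IAO charge, at B3LYP-D3(BJ)/def2-SVP on the data set's geometries. The saddle point has a bond order of 0.93 for C2-N9 at the transition state and a bond order of 0.63 for C4-N9. As shares of the change: C2-N9 has made 78% of its change in bond order, and C4-N9 has made 36% of its change in bond order. N9 is thus shared less equally than the forecaster pictured, and is bound more to C2 than to C4. For the ring bond, C2-C6 has made 71% of its change in bond order. The carbon pair that becomes the alkene shows a bond order of 1.46 for C4-C6. On the two bonds to nitrogen: C2-N9 is further along than C4-N9 at the transition state.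

The answer: a barrier of 54.1 kcal/mol in electronic energy at B3LYP-D3/TZVP in the gas phase (above the reactant as the data set optimised it on its own); C2-N9 further along than C4-N9 at the transition state.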